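Reading the groups off the left side of `COC[C:2](=[O:6])[SiH3:5]>>COC[C:2][O:6][SiH3:5]`: C2 is a carbonyl carbon, double-bonded to O6, and its other two neighbours are Si5 and a methylene carbon. That methylene carbon carries a methoxy group, and it is the one carbon standing between C2 and the ether oxygen. Si5 bears three hydrogens plus its bond to C2, four bonds in all. O6 has C2 as its sole neighbour in the reactant. The step drawn here, read from left to right, is a 1,2-shift of silicon from carbon to oxygen in an acylsilane.

Note to self: both sides are neutral and open-chain, with a ring on neither side, and they are isomers, with the same six heavy atoms in each. Now the changes, one label at a time. Si5-C2 breaks: the silicon gives up the carbon it is drawn on. Si5-O6 forms: the same silicon is now drawn on the oxygen. C2-O6 drops to a single bond, and the carbonyl of the reactant is gone. Those are the only three bonds on the list of changes. Si5 keeps its three hydrogens through the step. The methoxy group and the methylene carbon are drawn the same on both sides, and the bond from that methylene carbon to C2 stays in place as well. New in the product is the silicon-oxygen link: O6 now bears two single bonds, one to C2 and one to Si5. C2 now bears just two neighbours, O6 and the methylene carbon, and it is a neutral two-coordinate carbon, a carbene centre as drawn.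

On geometries from B3LYP-D3(BJ)/def2-SVP throughout: electronic energies in the gas phase, with barriers from the reactant at its lowest located minimum. Between M06-2X/def2-TZVP and ωB97M-V/def2-TZVP this step's barrier moves by 0.0 kcal/mol: from 32.2 kcal/mol to 32.2 kcal/mol. Over 81 steps of the class, computed alike, that change has a median of -0.2 kcal/mol; its middle eight tenths run from -0.4 kcal/mol to +0.1 kcal/mol: this step lies inside that span. A small median move, -0.2 kcal/mol: what counts on a next step of this class computed alike is the allowance, 0.3 kcal/mol around the barrier at M06-2X/def2-TZVP with the median added: it held in eight of ten or more of these steps. This step's own sum, 32.0 kcal/mol, misses its barrier at ωB97M-V/def2-TZVP by 0.2 kcal/mol: within the allowance; with nothing added the two barriers lie 0.0 kcal/mol apart; this step is one of the 81 steps counted.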